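`O=[CH:7]O.C=[C:2](C)[O:1]C`

Start with what stands at the reacting atoms. C7 is the carbon of formic acid, `O=[CH:7]O`: it bears a doubly bonded oxygen, a hydroxyl group and the hydrogen H7. C2 is the inner alkene carbon of the methyl enol ether `C=[C:2](C)[O:1]C`: it bears a methyl group, a methylene end joined by the double bond, and O1, and O1 carries a methyl group of its own. With labels, the step is `O=[CH:7]O.C=[C:2](C)[O:1]C>>C[OH:1].C=[C:2](C)[C:7](=O)O`. A carbon-carbon bond forms, a hydrogen-oxygen bond forms, a carbon-hydrogen bond breaks and a carbon-oxygen bond breaks: this pattern the step shares with the other members of its class, steps that start from two molecules, all from a public data set, all recomputed at one level. Membership goes by the changing bonds and by which of them share an atom, not by what else the molecules bear; the largest member has 10 non-hydrogen atoms.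

Now the step itself. C2-C7 forms between the carbon of the acid and the inner alkene carbon. C7-H7 breaks and O1-H7 forms, and H7 thereby passes from the acid to the ether oxygen of the partner molecule. C2-O1 breaks in the same step. At the saddle point C2, C7, H7 and O1 form a ring of four atoms. The products are methanol, `C[OH:1]`, where O1 now bears the former H7, and methacrylic acid, `C=[C:2](C)[C:7](=O)O`, where C2 bears C7 in place of O1.

Measured from the separated molecules, the two barriers share one level, B3LYP-D3(BJ)/def2-SVP in the gas phase, which also gave geometries and harmonic frequencies; in this class two molecules meet at the saddle point. Zero-point energy is what a molecule's vibrations keep at absolute zero; a barrier takes in its change from starting point to saddle point. With zero-point energy the barrier of this step reads 84.1 kcal/mol, in electronic energy 86.0 kcal/mol: they differ by the correction, -1.9 kcal/mol. Counted over 71 of the class's steps, the correction has a median of -3.0 kcal/mol; the middle four fifths reach from -4.0 kcal/mol to -2.1 kcal/mol; the step told here lies over that range. To estimate a further step of this class, take 3.0 kcal/mol off its electronic barrier and expect to be within 1.0 kcal/mol, as for at least four in five counted steps. The rule's answer for this step is 83.0 kcal/mol, the calculated barrier 84.1 kcal/mol; they part by 1.1 kcal/mol: outside the margin.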